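`CC(C)[C:3](C)=[O+:6][BH3-:9]`

Study notes, borane on a ketone. C3 carries a methyl group and an isopropyl group, and it is double-bonded to O6. O6 bears a formal plus charge and is bound to B9, which bears a formal minus charge and holds H9 and two further hydrogens.

The reaction as drawn: `CC(C)[C:3](C)=[O+:6][BH3-:9]>>CC(C)[C@@H:3](C)[O:6][BH2:9]`

As drawn, from left to right, this step is a hydride shift from boron to carbon in the Lewis adduct of a borane and a carbonyl compound.

Read off the drawing, H9-C3 forms, B9-H9 breaks, and C3-O6 drops to a single bond.

The forecaster reasoned that the two alkyl groups on C3 would make it a weaker acceptor than an aldehyde carbon. It reasoned that the isopropyl branch would hinder the approach of H9. The forecaster thought that boron on O6 would polarise the carbonyl toward C3. The forecaster argued that H9 would have only a short way to travel. From this balance the forecaster guessed a figure for the barrier. The forecaster expected the step to run downhill because a strong boron-oxygen bond would form and the separated charges of the adduct would go.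

Convention for these notes: barriers are counted from the reactant at its lowest located minimum; unless something else is named they are given in electronic energy, in the gas phase, at ωB97M-V/def2-TZVP//B3LYP-D3(BJ)/def2-SVP.

Bare electronic energy first: the calculation finds a barrier of 15.2 kcal/mol in electronic energy above the reactant at its lowest located minimum at ωB97M-V/def2-TZVP//B3LYP-D3(BJ)/def2-SVP in the gas phase. On that figure, the blind forecast of 17.0 kcal/mol for the barrier in electronic energy above the reactant at its lowest located minimum at ωB97M-V/def2-TZVP//B3LYP-D3(BJ)/def2-SVP in the gas phase was 1.8 kcal/mol too high, which counts as a hit.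

Now up the ladder of energies. Zero-point energy brings a barrier of 14.1 kcal/mol in electronic energy with zero-point energy above the reactant at its lowest located minimum at ωB97M-V/def2-TZVP//B3LYP-D3(BJ)/def2-SVP in the gas phase. Enthalpy comes to a barrier of 14.0 kcal/mol in enthalpy above the reactant at its lowest located minimum at ωB97M-V/def2-TZVP//B3LYP-D3(BJ)/def2-SVP in the gas phase.

The free energy of activation is the difference in free energy between the saddle point and the reactant, the quantity a rate constant depends on.

Harmonic free energy gives a barrier of 14.0 kcal/mol in free energy (harmonic, 1 atm) above the reactant at its lowest located minimum at ωB97M-V/def2-TZVP//B3LYP-D3(BJ)/def2-SVP in the gas phase. As a shift, going from electronic energy to free energy (harmonic, 1 atm) at B3LYP-D3(BJ)/def2-SVP in the gas phase lowers the barrier, counted from the reactant at its lowest located minimum, by 1.2 kcal/mol.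

Low modes next: Grimme's treatment yields a barrier of 14.2 kcal/mol in free energy (low modes after Grimme, 1 atm) above the reactant at its lowest located minimum at ωB97M-V/def2-TZVP//B3LYP-D3(BJ)/def2-SVP in the gas phase. Going from electronic energy to free energy (low modes after Grimme, 1 atm) at B3LYP-D3(BJ)/def2-SVP in the gas phase moves the barrier, counted from the reactant at its lowest located minimum, by 1.0 kcal/mol, which counts as about the same.

The other standard state gives a barrier of 14.0 kcal/mol in free energy (harmonic, 1 M) above the reactant at its lowest located minimum at ωB97M-V/def2-TZVP//B3LYP-D3(BJ)/def2-SVP in the gas phase. With both changes in place, the calculation has a barrier of 14.2 kcal/mol in free energy (low modes after Grimme, 1 M) above the reactant at its lowest located minimum at ωB97M-V/def2-TZVP//B3LYP-D3(BJ)/def2-SVP in the gas phase.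

Now the zero of the count. The minimum at the reactant end of the path is a starting point of its own, and in electronic energy it carries a barrier of 14.5 kcal/mol in electronic energy above the minimum at the reactant end of the path at ωB97M-V/def2-TZVP//B3LYP-D3(BJ)/def2-SVP in the gas phase.

Where the step leads. The path ends with a reaction energy in electronic energy between the minima at the two ends of the path at ωB97M-V/def2-TZVP//B3LYP-D3(BJ)/def2-SVP in the gas phase that comes to -32.1 kcal/mol. The geometry method has a reaction energy in electronic energy between the minima at the two ends of the path at B3LYP-D3(BJ)/def2-SVP in the gas phase that comes to -32.0 kcal/mol. The relaxed molecules show a reaction energy in electronic energy between the separate, relaxed molecules of the two sides at ωB97M-V/def2-TZVP//B3LYP-D3(BJ)/def2-SVP in the gas phase that comes to -31.8 kcal/mol.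

The blind forecast of -30.0 kcal/mol for the reaction energy in electronic energy between the separate, relaxed molecules of the two sides at ωB97M-V/def2-TZVP//B3LYP-D3(BJ)/def2-SVP in the gas phase was 1.8 kcal/mol too high, which counts as a hit.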